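What is the barrier of the step drawn here in two kinds of calculation, and what is to be allowed for on a next step of its class? On the left of `C[SiH:6](C)[CH2:1][C:9](c1cccc([N+](=O)[O-])c1)=[O:4]>>C[SiH:6](C)[O:4][C:9](c1cccc([N+](=O)[O-])c1)=[CH2:1]`, a dimethylsilyl group sits on the methylene carbon C1, and next to C1 stands the carbonyl carbon C9, which bears O4 and a phenyl ring with a nitro group in the meta position. The step drawn here, read from left to right, is a 1,3-shift of a silyl group from carbon to oxygen. In the reactant, Si6 bears two methyl groups, one hydrogen and C1, which makes four single bonds in all. Besides its two hydrogens, C1 is bonded to Si6 and to C9, so the methylene carbon links the silicon to the ketone. C9 is the carbon of that ketone, joined to C1, to one carbon of the six-membered benzene ring and to O4. O4 is bonded to C9 alone, by a double bond, and carries no other group. The nitrogen of the nitro group has a formal positive charge and one of its oxygens a formal negative charge, and the molecule is neutral overall. Four bonds change between the labelled atoms. Si6-O4 forms, a new bond from the silicon to the carbonyl oxygen. Si6-C1 breaks. C1-C9 rises to a double bond. C9-O4 drops to a single bond. The product is a silyl enol ether and an isomer of the reactant: O4 now bears Si6 and C9, and C1 is a methylene end that bears its two hydrogens and the double bond to C9. Si6 keeps its two methyl groups and its hydrogen, and the ring and the nitro group stand unchanged. Both barriers are electronic energies in the gas phase, counted from the reactant at its lowest located minimum, on geometries from B3LYP-D3(BJ)/def2-SVP. The barrier of this step: 32.5 kcal/mol at B3LYP/def2-SVP; 34.9 kcal/mol at B3LYP-D3(BJ)/def2-SVP; the move, +2.4 kcal/mol. That move has a median of +1.0 kcal/mol in its class (83 steps computed alike) and runs from +0.1 kcal/mol to +1.7 kcal/mol in eight of ten: this step lies over the upper end of that span. The barrier at B3LYP/def2-SVP with the class's median added came within 0.9 kcal/mol of the barrier at B3LYP-D3(BJ)/def2-SVP in eight of ten or more of these steps: allow for as much on a next step of the class. For this step the sum is 33.5 kcal/mol and the barrier at B3LYP-D3(BJ)/def2-SVP 34.9 kcal/mol: 1.4 kcal/mol apart, outside the allowance; without the median added the miss is 2.4 kcal/mol; this step is itself among the 83 steps counted.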